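The azide `COC(=O)[N:1]=[N+:3]=[N-:2]` carries the methoxycarbonyl group on N1, which is bonded to the carbonyl carbon of that group and to N3. N3 is the central nitrogen of the chain and bears the formal positive charge; N2 stands at the open terminus and bears the formal negative charge. The alkene `C[C:5](C)=[CH:8]C(=O)C(F)(F)F` has two different carbons at its double bond. C5 carries two methyl groups and no hydrogen. C8 carries one hydrogen and the trifluoroacetyl group, a carbonyl group whose carbon is bonded to a trifluoromethyl group. The reaction as drawn is `COC(=O)[N:1]=[N+:3]=[N-:2].C[C:5](C)=[CH:8]C(=O)C(F)(F)F>>COC(=O)[N:1]1[N:3]=[N:2][C@@H:8](C(=O)C(F)(F)F)[C:5]1(C)C`. The step drawn here, read from left to right, is a 1,3-dipolar cycloaddition of an azide to an alkene. Two bonds form, N1-C5 and N2-C8. N1, the nitrogen with the methoxycarbonyl group, is joined to the carbon with the two methyl groups, and N2 to the carbon with the trifluoroacetyl group. C5-C8 drops to a single bond, and N1-N3 drops to a single bond. The drawing shows a double bond between N3 and N2 on both sides of the arrow. The product as drawn holds a five-membered ring. Its atoms run N1, N3, N2, C8, C5 and back to N1. C5 in that ring keeps both methyl groups, and C8 keeps its hydrogen and the trifluoroacetyl group.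

Each point of the path can be read by its energy and by the lengths and bond orders of N1-C5 and N2-C8. Bond orders are Wiberg bond orders in the IAO basis. What follows is electronic energy at B3LYP-D3(BJ)/def2-SVP in the gas phase, with each barrier counted from the complex of the two partners, wherever nothing else is named.

Where does the transition state lie? 45% of the stretch of the path in which the bonds change lies before the transition state. How long are N1-C5 and N2-C8 there, and what is the energy? 45% into the stretch of the path in which the bonds change, the electronic energy at B3LYP-D3(BJ)/def2-SVP in the gas phase stands at 19.4 kcal/mol above the complex of the two partners; N1-C5 is 2.07 Å long (bond order 0.35), N2-C8 is 2.22 Å long (0.33). How high is the barrier? The calculation gives a barrier of 19.4 kcal/mol above the complex of the two partners, in electronic energy at B3LYP-D3(BJ)/def2-SVP in the gas phase. Beside it stands a barrier of 23.6 kcal/mol above the complex of the two partners, in electronic energy at ωB97M-V/def2-TZVP//B3LYP-D3(BJ)/def2-SVP in the gas phase. How far have the two forming bonds come at the transition state? The two forming bonds have made 36% of their change in bond order at the transition state, on average: by that measure (under 40% early, over 60% late) it is early; where it lies on the way, in per cent of the stretch, is another measure. The path runs in one stage.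

What do N1-C5 and N2-C8 look like on the product side of the transition state? 97% into the stretch of the path in which the bonds change, the electronic energy at B3LYP-D3(BJ)/def2-SVP in the gas phase stands at 5.3 kcal/mol below the complex of the two partners; N1-C5 is 1.58 Å long (bond order 0.87), N2-C8 is 1.59 Å long (0.90). The point at 97% of that stretch is not the path's end: its energy stands 8.5 kcal/mol above the minimum at the product end of the path. The step comes with a reaction energy that comes to -13.8 kcal/mol between the minima at the two ends of the path, in electronic energy at B3LYP-D3(BJ)/def2-SVP in the gas phase.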